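`Fc1cccc(C[N+:1]([B-:3](F)(F)[CH2:6][CH:4]=[CH2:9])=[CH2:2])c1>>Fc1cccc(C[N:1]([B:3](F)F)[CH2:2][CH2:9][CH:4]=[CH2:6])c1`

`CCOC(=O)C[N+:1]([B-:3](F)(F)[CH2:6][CH:4]=[CH2:9])=[CH2:2]>>CCOC(=O)C[N:1]([B:3](F)F)[CH2:2][CH2:9][CH:4]=[CH2:6]`

Each of the two reactions drawn here, read from left to right, is a transfer of the allyl group from boron to the imine carbon within the adduct of an allylborane with an imine, over a ring of six, giving an aminoborane.

The two structures differ in one group: the 3-fluorophenyl member has a 3-fluorophenyl ring where the ethoxycarbonyl member has an ethyl ester group. In each member this group stands on a methylene carbon bonded to N1. One carbon therefore lies between the group and N1, which places the group further off from the reacting atoms, and none of its own bonds forms or breaks. Each reactant is neutral overall, with a formal positive charge on N1 and a formal negative charge on the directly bonded B3. N1 is also doubly bonded to the methylene carbon C2. B3 carries two fluorine atoms and an allyl group attached through C6; C4 is the middle carbon of that group, and C9 is its terminal alkene carbon. In both reactions, C9-C2 forms and C6-B3 breaks. In the same step, C4-C6 rises to a double bond, while C9-C4 and N1-C2 each drop to a single bond. Both products are uncharged, with N1 bonded to B3, which keeps its two fluorine atoms, and to a chain running from C2 through C9 and C4 to the terminal alkene carbon C6. N1 also remains bonded to the methylene carbon that bears the ring in the product of the 3-fluorophenyl member and the ester group in that of the ethoxycarbonyl member.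

At 1.0 kcal/mol or less a gap counts as too close to call; a barrier means, for both members, the height above the reactant at its lowest located minimum; electronic energy and the gas phase apply to every barrier here; the energies at both levels rest on the geometries optimised at B3LYP-D3(BJ)/def2-SVP. At B3LYP-D3(BJ)/def2-SVP the barrier is 5.1 kcal/mol for the 3-fluorophenyl member and 4.5 kcal/mol for the ethoxycarbonyl member; with 0.6 kcal/mol between the two, the barriers are too close to call. The 3-fluorophenyl member's barrier stands at 7.0 kcal/mol and the ethoxycarbonyl member's at 5.8 kcal/mol at B3LYP-D3(BJ)/def2-TZVP; the ethoxycarbonyl member's is the lower by 1.2 kcal/mol. The change from B3LYP-D3(BJ)/def2-SVP to B3LYP-D3(BJ)/def2-TZVP moves the 3-fluorophenyl member's barrier by +1.9 kcal/mol and the ethoxycarbonyl member's by +1.3 kcal/mol; the ethoxycarbonyl member's barrier less the 3-fluorophenyl member's makes a gap of -0.6 kcal/mol before the change and of -1.2 kcal/mol after, a move of 0.6 kcal/mol. With 182 pairs of 134 reactions of this class counted, a single barrier moves by a median of 1.4 kcal/mol, the gap of a pair by a median of 0.2 kcal/mol, signs left aside; eight of ten gaps stay within 0.5 kcal/mol; taken over the 117 pairs whose gap is called at B3LYP-D3(BJ)/def2-SVP: the same order at B3LYP-D3(BJ)/def2-TZVP in 109, the other order in none, too close to call in 8; the class's count takes in this pair too. Turning to a further pair of the class, the gap at B3LYP-D3(BJ)/def2-TZVP is usually found within 0.5 kcal/mol of the gap at B3LYP-D3(BJ)/def2-SVP; against a gap's 0.2 kcal/mol, a barrier's own median move is 1.4 kcal/mol: twice as much or more; these numbers are on the change of level alone, not on how true either level is. Worked on this pair: a move of 0.6 kcal/mol, beyond the allowance of 0.5 kcal/mol; too close to call at B3LYP-D3(BJ)/def2-SVP, the pair's order is called at B3LYP-D3(BJ)/def2-TZVP: the ethoxycarbonyl member has the lower barrier.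

How often such an estimate holds was counted on some computed cases of the class; for further cases it may hold less often.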